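`N#Cc1ccc(-c2ccc[c:6]([N+:1]#[C-:3])c2)cc1`

Which bonds have to be made and broken here, and between which atoms? Look for them among C6, N1 and C3 in `N#Cc1ccc(-c2ccc[c:6]([N+:1]#[C-:3])c2)cc1>>N#Cc1ccc(-c2ccc[c:6]([C:3]#[N:1])c2)cc1`. As drawn, from left to right, this step is a rearrangement of an isocyanide to a nitrile.

Start on the left, with `[C-:3]#[N+:1][c:6]1cccc(-c2ccc(C#N)cc2)c1`. What is this molecule? It has two benzene rings, joined by a single bond between one carbon of each. One ring carries a cyano group para to that link, and none of the labelled atoms lies in this group. The other ring carries the isocyano group on C6, meta to the link. One ring neighbour of C6 is the hydrogen-bearing carbon that stands between C6 and the link carbon; the other is a further hydrogen-bearing ring carbon.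

What sits at the reacting atoms? C6 is a ring carbon, and its one substituent outside the ring is N1. N1 is bonded to two atoms, C6 and C3, and carries a formal positive charge. C3 is the terminal atom: it is bonded to N1 alone and carries a formal negative charge. A triple bond joins these two atoms.

Which bonds change? There are two, and both are at C6. C6-N1 breaks. C6-C3 forms. The triple bond between N1 and C3 is drawn on both sides. The link between the rings and the para cyano group are also drawn on both sides, untouched by the change. Reactant and product hold the same atoms.

What is new in `N#Cc1ccc(-c2ccc[c:6]([C:3]#[N:1])c2)cc1`? C6 now bears C3, which also holds N1 by the triple bond, and N1 is the terminal atom. Neither atom carries a formal charge, and each ring now carries a cyano group.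

B3LYP-D3(BJ)/def2-SVP for energies, geometries and harmonic frequencies alike, an ideal gas at 298.15 K and 1 atm; in this class one molecule passes through the saddle point, and barriers count from the reactant at its lowest located minimum. A Gibbs free energy of activation adds to the electronic barrier the changes in zero-point energy, thermal enthalpy and, times minus the temperature, entropy. The barrier goes from 42.2 kcal/mol in electronic energy to 40.7 kcal/mol in free energy: by -1.5 kcal/mol. Over 192 counted reactions of the class: a median of -1.5 kcal/mol, -1.9 kcal/mol to -1.3 kcal/mol for four in five; here it lies inside that range. Taking 1.5 kcal/mol off the electronic barrier of each of these reactions gave the one in free energy to within 0.4 kcal/mol in at least four cases in five: the margin to keep. 42.2 kcal/mol less 1.5 kcal/mol leaves 40.7 kcal/mol; computed: 40.7 kcal/mol; the gap, 0.0 kcal/mol, lies inside the margin.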